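`C[C:2]#[N+:1][N-:3]/[C:5](C)=[N:7]/c1cccc(F)c1`

Which bonds have to be made and broken among C2, N1, N3, C5 and N7 in `C[C:2]#[N+:1][N-:3]/[C:5](C)=[N:7]/c1cccc(F)c1>>C[c:2]1[n:1][n:3][c:5](C)[n:7]1-c1cccc(F)c1`?

The step drawn here, read from left to right, is a ring closure of an N-imidoyl nitrile imine to a 4H-1,2,4-triazole.

The reactant `C[C:2]#[N+:1][N-:3]/[C:5](C)=[N:7]/c1cccc(F)c1` is an open chain. At one end, C2 carries a methyl group and is triply bonded to N1, which has a formal plus charge. N1 is joined to N3, which has a formal minus charge. N3 is singly bonded to C5, which carries the second methyl group and is doubly bonded to N7. At the other end, N7 carries a phenyl ring with fluorine at the meta position.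

One bond forms, C2-N7, joining the two ends of this chain, and none breaks outright as drawn. The C2-N1 link is drawn triple on the left of the arrow and double on the right. N3-C5 rises to a double bond, and C5-N7 drops to a single bond. The product `C[c:2]1[n:1][n:3][c:5](C)[n:7]1-c1cccc(F)c1` is a neutral five-membered ring, and N7 now bears the aryl group and stands between C2 and C5.

Barriers from the reactant at its lowest located minimum, in electronic energy, in the gas phase, on geometries optimised at B3LYP-D3(BJ)/def2-SVP. This step's barrier is 5.2 kcal/mol at B3LYP-D3(BJ)/def2-SVP and 5.0 kcal/mol at B3LYP-D3(BJ)/def2-TZVP: it moves by -0.2 kcal/mol. In its class the 65 steps computed alike have a median move of -0.2 kcal/mol; eight of ten of those steps lie between -0.5 kcal/mol and +0.2 kcal/mol: this step lies inside that span. In the median the class hardly moves, by -0.2 kcal/mol: what matters is the allowance; for a next step computed alike expect the barrier at B3LYP-D3(BJ)/def2-TZVP within 0.4 kcal/mol of its barrier at B3LYP-D3(BJ)/def2-SVP plus the class's median: eight of ten or more of the counted steps lay inside. If nothing is added, this step's barrier at B3LYP-D3(BJ)/def2-SVP is 0.2 kcal/mol off the one at B3LYP-D3(BJ)/def2-TZVP; the sum with the median is 5.0 kcal/mol, 0.0 kcal/mol the distance left: within the allowance. This step is itself among the 65 steps counted.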